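The bonds that have to be made and broken are all in view in the reaction `COC[C:5]1=[CH:9][C@H:4](c2ccccc2)[N:6]=[N:3][CH2:2]1>>COC[C:5](/[CH:9]=[CH:4]\c1ccccc1)=[CH2:2].[N:6]#[N:3]`. Two bonds must break, C4-N6 and C2-N3. No pair of atoms that stands apart in the reactant ends up joined, so nothing forms as a new connection; what has to be made is bond order. C4-C9 rises to a double bond, and C5-C2 rises to a double bond as well. C9-C5, the carbon-carbon double bond of the ring as drawn, drops to a single bond. N3-N6, a double bond as drawn, becomes the triple bond of dinitrogen.

Reading the reactant atom by atom places these changes. It is a six-membered ring of C5, C9, C4, N6, N3 and C2. C5 carries the methoxymethyl group, C4 carries the phenyl group and one hydrogen, C9 carries one hydrogen, and C2 is the methylene carbon of the ring. The two nitrogens stand next to each other and bridge the two saturated ring carbons: N6 is bonded to C4, and N3 is bonded to C2. Once both carbon-nitrogen bonds are broken, the nitrogens leave as dinitrogen and the four ring carbons remain as an open chain, a diene. C2 becomes its methylene end, and C4 becomes the alkene carbon that bears the phenyl group. The stereocentre at C4 of the reactant is absent from the product, whose C4-C9 double bond is drawn with the phenyl group and C5 on the same side. No bond of the methoxymethyl group stands among those that change. What remains is the height of the barrier on the way from the ring to the diene and dinitrogen.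

Energies are electronic, at B3LYP-D3(BJ)/def2-SVP; the barrier is counted from the minimum at the reactant end of the path; each number in a solvent rests on single points at the gas-phase geometries and is set against the gas phase; 0.5 kcal/mol or less counts as about the same. The calculation gives the extrusion of dinitrogen from the ring a barrier of 8.9 kcal/mol in the gas phase. With the conductor-like model, acetonitrile raises the barrier by 2.3 kcal/mol; toluene raises it by 1.3 kcal/mol. With SMD, acetonitrile raises the barrier by 3.0 kcal/mol; toluene raises it by 1.6 kcal/mol. Between the conductor-like model and SMD the barrier differs most for acetonitrile: by 0.7 kcal/mol, SMD's being the higher. By charge is meant the IAO charge. The labelled atoms are the ring atoms as drawn, C5, C9, C4, N6, N3 and C2: C4-N6 and C2-N3 break, C9-C5 drops to a single bond, C4-C9 and C5-C2 rise to double bonds, and N3-N6 becomes a triple bond. The labelled atoms bear about as much charge, whatever its sign, at the transition state as at the reactant end of the path. Of every 100 steps computed alike whose labelled atoms bear about as much charge, signs aside, at the transition state, acetonitrile in the conductor-like model lowers the barrier in 46, leaves it about the same in 36 and raises it in 18: this step is one of the 18 with the higher barrier; in SMD acetonitrile raises this step's barrier.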